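A: The forecaster could see the structures and the bonds that change. It saw no number of the calculation, no energy and no length.

B: Show me the step.

A: Here it is: `C[C:1]1(C)[C:2](=O)[CH:5]=[C:8]1C1OCCO1>>C[C:1](C)=[C:8](C1OCCO1)[CH:5]=[C:2]=O`.

A: As drawn, from left to right, this step is an electrocyclic ring opening of a cyclobutenone to a vinylketene.

B: What does the drawing hold?

A: The reactant holds a four-membered ring. C1 bears two methyl groups, C2 is the carbonyl carbon, and C8 bears the acetal group and is double-bonded to C5.

B: And the changes?

A: C2-C1 breaks. C2-C5 rises to a double bond and C8-C1 rises to a double bond, while C5-C8 drops to a single bond.

B: What did the forecaster count in favour of the step?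

A: The forecaster reasoned that opening the four-membered ring would release energy. It expected the two methyl groups on C1 to lower the barrier further.

B: And on the other side of the ledger?

A: The forecaster argued that the conjugation of the carbonyl with the ring double bond would be lost. It expected the ketene to be a costly product as well. The forecaster judged these gains and costs against each other to reach its figure for the barrier.

B: And the look of the transition state?

A: The forecaster reasoned that a concerted step at a moderate cost should pass a central transition state. It expected C2-C1 to be stretched there, with the bond partly intact.

B: Now the calculation. How high is the climb?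

A: First the convention: barriers are counted from the reactant at its lowest located minimum; unless something else is named they are given in electronic energy, in the gas phase, at ωB97M-V/def2-TZVP//B3LYP-D3(BJ)/def2-SVP.

B: Does a continuum medium move that climb?

A: Take acetonitrile: going from the gas phase to the SMD (solvation model based on density) continuum model of acetonitrile at B3LYP-D3(BJ)/def2-SVP, in electronic energy, raises the barrier, counted from the reactant at its lowest located minimum, by 2.0 kcal/mol. With toluene, going from the gas phase to the SMD (solvation model based on density) continuum model of toluene at B3LYP-D3(BJ)/def2-SVP, in electronic energy, raises the barrier, counted from the reactant at its lowest located minimum, by 1.2 kcal/mol.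

B: And the gas-phase values across the functionals?

A: On the geometries optimised at B3LYP-D3(BJ)/def2-SVP, the saddle point's and those of the minima on both sides, the barrier in electronic energy above the reactant at its lowest located minimum in the gas phase comes to 27.8 kcal/mol at B3LYP-D3(BJ)/def2-SVP, 27.6 kcal/mol at B3LYP-D3(BJ)/6-31G(d), 29.5 kcal/mol at PBE0-D3(BJ)/def2-TZVP, 32.3 kcal/mol at ωB97X-D/def2-TZVP and 31.8 kcal/mol at ωB97M-V/def2-TZVP. The blind forecast of 27.0 kcal/mol for the barrier in electronic energy above the reactant at its lowest located minimum at ωB97M-V/def2-TZVP//B3LYP-D3(BJ)/def2-SVP in the gas phase lies 4.8 kcal/mol under the calculated value.

B: How do the two ends of the step compare?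

A: The two sides are separated by a -1.7 kcal/mol reaction energy in electronic energy between the separate, relaxed molecules of the two sides at ωB97M-V/def2-TZVP//B3LYP-D3(BJ)/def2-SVP in the gas phase.

B: What marks the saddle point?

A: It has a single imaginary frequency of 502i cm-1.

B: And the breaking bond?

A: The path opens with C2-C1 at 1.57 Å at the reactant end of the path, and the saddle point brings C2-C1 at 2.10 Å at the transition state. The forecast of 2.08 Å for C2-C1 is 0.02 Å shorter than the calculated value and counts as a hit.

B: What about the charges?

A: The bond orders are of Wiberg's kind, in the IAO basis and the charges are IAO charges, at B3LYP-D3(BJ)/def2-SVP. The carbonyl carbon carries 0.37 e on C2 at the reactant end of the path, then 0.38 e on C2 at the transition state. The carbon with the two methyl groups carries 0.00 e on C1 at the reactant end of the path, then -0.03 e on C1 at the transition state.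

B: How far have the bonds come?

A: The computed saddle point has a bond order of 0.41 for C2-C1. Beside it stand a bond order of 1.35 for C2-C5, a bond order of 1.29 for C8-C1 and a bond order of 1.38 for C5-C8. C2-C1 has covered 57% of the way to its product bond order. The blind forecast that the transition state would be central holds: the transition state is central.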